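`CC/[N:7]=[CH:3]/[CH:8]=[CH:5]\[O:2][C:1](C)=O`

Notes to self, acyl shift case. Reading the reactant from the nitrogen end: N7 bears an ethyl group and is double-bonded to C3. C3 is joined to C8, C8 is double-bonded to C5, and C5 carries O2. O2 bears the acetyl group through its carbonyl carbon C1, so the acetyl carbon and N7 are the two ends of the chain.

The step as drawn: `CC/[N:7]=[CH:3]/[CH:8]=[CH:5]\[O:2][C:1](C)=O>>CC[N:7](/[CH:3]=[CH:8]\[CH:5]=[O:2])[C:1](C)=O`.

As drawn, from left to right, this step is a 1,5-shift of an acyl group from oxygen to nitrogen.

Reading the two sides against each other, N7-C1 forms and O2-C1 breaks. C3-C8 rises to a double bond and C5-O2 rises to a double bond, while N7-C3 drops to a single bond and C8-C5 drops to a single bond. The product has an aldehyde end at C5, and N7 now bears ethyl, acetyl and C3.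

How high is the climb to the saddle point? And what does "the barrier" mean once the kind of energy and the level of theory can each change?

Convention for these notes: energies are given in electronic energy at ωB97M-V/def2-TZVP//B3LYP-D3(BJ)/def2-SVP in the gas phase, unless something else is named, and a barrier is counted from the reactant at its lowest located minimum. For the bare electronic energy, the calculation has a 15.0 kcal/mol barrier in electronic energy above the reactant at its lowest located minimum at ωB97M-V/def2-TZVP//B3LYP-D3(BJ)/def2-SVP in the gas phase.

Now the kinds of energy, one at a time. With zero-point energy included, the saddle point comes with a 15.1 kcal/mol barrier in electronic energy with zero-point energy above the reactant at its lowest located minimum at ωB97M-V/def2-TZVP//B3LYP-D3(BJ)/def2-SVP in the gas phase. Going from electronic energy to electronic energy with zero-point energy at B3LYP-D3(BJ)/def2-SVP in the gas phase moves the barrier, counted from the reactant at its lowest located minimum, by 0.1 kcal/mol, which counts as about the same.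

Enthalpy is next, with a 14.2 kcal/mol barrier in enthalpy above the reactant at its lowest located minimum at ωB97M-V/def2-TZVP//B3LYP-D3(BJ)/def2-SVP in the gas phase. Going from electronic energy to enthalpy at B3LYP-D3(BJ)/def2-SVP in the gas phase moves the barrier, counted from the reactant at its lowest located minimum, by 0.8 kcal/mol, which counts as about the same.

Free energy brings a 17.7 kcal/mol barrier in free energy (harmonic, 1 atm) above the reactant at its lowest located minimum at ωB97M-V/def2-TZVP//B3LYP-D3(BJ)/def2-SVP in the gas phase. Going from electronic energy to free energy (harmonic, 1 atm) at B3LYP-D3(BJ)/def2-SVP in the gas phase raises the barrier, counted from the reactant at its lowest located minimum, by 2.7 kcal/mol.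

Changing the treatment of the low modes gives a 16.8 kcal/mol barrier in free energy (low modes after Grimme, 1 atm) above the reactant at its lowest located minimum at ωB97M-V/def2-TZVP//B3LYP-D3(BJ)/def2-SVP in the gas phase. Going from electronic energy to free energy (low modes after Grimme, 1 atm) at B3LYP-D3(BJ)/def2-SVP in the gas phase raises the barrier, counted from the reactant at its lowest located minimum, by 1.8 kcal/mol.

The standard state is the reference to which the free energy of each species is tied, and for a dissolved species that reference is a fixed concentration. Switching the standard state on the harmonic treatment gives a 17.7 kcal/mol barrier in free energy (harmonic, 1 M) above the reactant at its lowest located minimum at ωB97M-V/def2-TZVP//B3LYP-D3(BJ)/def2-SVP in the gas phase. Going from electronic energy to free energy (harmonic, 1 M) at B3LYP-D3(BJ)/def2-SVP in the gas phase raises the barrier, counted from the reactant at its lowest located minimum, by 2.7 kcal/mol. The same switch on the low-mode treatment gives a 16.8 kcal/mol barrier in free energy (low modes after Grimme, 1 M) above the reactant at its lowest located minimum at ωB97M-V/def2-TZVP//B3LYP-D3(BJ)/def2-SVP in the gas phase. Going from electronic energy to free energy (low modes after Grimme, 1 M) at B3LYP-D3(BJ)/def2-SVP in the gas phase raises the barrier, counted from the reactant at its lowest located minimum, by 1.8 kcal/mol.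

Now keep the geometries and change the level. With the saddle point and the minima on both sides kept as optimised at B3LYP-D3(BJ)/def2-SVP, the barrier in electronic energy above the reactant at its lowest located minimum in the gas phase comes to 12.0 kcal/mol at B3LYP-D3(BJ)/def2-SVP, 15.1 kcal/mol at M06-2X/6-31G(d), 15.9 kcal/mol at M06-2X/def2-TZVP, 15.5 kcal/mol at ωB97X-D/def2-TZVP and 15.0 kcal/mol at ωB97M-V/def2-TZVP. Each of these can also be set against the level of the geometry. In the first comparison, in electronic energy in the gas phase, the change from B3LYP-D3(BJ)/def2-SVP to M06-2X/6-31G(d)//B3LYP-D3(BJ)/def2-SVP raises the barrier, counted from the reactant at its lowest located minimum, by 3.1 kcal/mol. In the second, in electronic energy in the gas phase, the change from B3LYP-D3(BJ)/def2-SVP to M06-2X/def2-TZVP//B3LYP-D3(BJ)/def2-SVP raises the barrier, counted from the reactant at its lowest located minimum, by 3.9 kcal/mol. In the third, in electronic energy in the gas phase, the change from B3LYP-D3(BJ)/def2-SVP to ωB97X-D/def2-TZVP//B3LYP-D3(BJ)/def2-SVP raises the barrier, counted from the reactant at its lowest located minimum, by 3.5 kcal/mol.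

Last question: where does the step lead? The path closes with a reaction energy of -4.0 kcal/mol in electronic energy between the minima at the two ends of the path at ωB97M-V/def2-TZVP//B3LYP-D3(BJ)/def2-SVP in the gas phase. The path also shows a reaction energy of -5.6 kcal/mol in electronic energy between the minima at the two ends of the path at B3LYP-D3(BJ)/def2-SVP in the gas phase.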